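Let us begin with what the forecaster had on its board: the drawn structures, the bonds that change, the level and the medium. Every number of the calculation stayed hidden from it. We write the same reaction up here: `COC(=O)C[n:5]1[n:3][c:7](-c2ccccc2)[o:9][c:1]1=O>>COC(=O)C[N-:5][N+:3]#[C:7]c1ccccc1.O=[C:1]=[O:9]`. As drawn, from left to right, this step is a loss of carbon dioxide from a 1,3,4-oxadiazol-2(3H)-one to a nitrile imine.

Let us read the left side slowly. The ring has five atoms: N5, N3, C7, O9 and C1, in that order around it. C1 carries the carbonyl oxygen outside the ring and closes the ring back onto N5. C7 carries the phenyl group. N5 carries a methylene group that leads to the methyl ester. On the right side the ring is gone. C1 and O9 have left with the carbonyl oxygen as carbon dioxide. N5, N3 and C7 remain as an open chain, with a formal negative charge on N5, a formal positive charge on N3 and a triple bond drawn between N3 and C7. So the two ring bonds that break are C7-O9 and N5-C1, and those are the two distances we want to follow.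

The forecaster reasoned that a stabilized ring was being torn open and that the nitrile imine was a high-energy species. It expected the products to lie above the reactant in electronic energy, and it concluded that the transition state would be late. It judged that a late fragmentation of a stabilized ring would set the height of the barrier. It reasoned that both breaking bonds would already be long at the transition state. The forecaster argued that breaking C7-O9 would build the triple bond between N3 and C7, and that the phenyl group on C7 would stabilize the positive character developing there. It expected O9 to gain its double bond to carbon in the same motion. It thought that the ester-bearing methylene on N5 would help N5-C1 by stabilizing the negative charge growing on that nitrogen, but that the partial double-bond character of this amide-type bond would hold it back. The forecaster concluded that C7-O9 would be the more advanced of the two, and it guessed a length for each.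

Now to the calculation. The transition state on this path has a single imaginary frequency of 217i cm-1. Let us take the bonds in turn. The ring has C7-O9 measuring 1.37 Å at the reactant end of the path, and the optimised transition state has C7-O9 measuring 2.46 Å at the transition state. The forecast of 2.02 Å for C7-O9 came out 0.44 Å too short.

Now the second ring bond. The ring shows N5-C1 measuring 1.38 Å at the reactant end of the path, and the transition state shows N5-C1 measuring 1.67 Å at the transition state. The forecast of 1.85 Å for N5-C1 came out 0.18 Å too long.

Now the motion itself: C7-O9 makes up 73% of the stretching of the two breaking bonds in the imaginary mode, and N5-C1 makes up 27% of the stretching of the two breaking bonds in the imaginary mode.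

We turn from distances to electrons. The bond orders are of Wiberg's kind, in the IAO basis and the charges are IAO charges, at B3LYP-D3(BJ)/def2-SVP. The transition state has a C7-O9 bond order of 0.11 at the transition state and an N5-C1 bond order of 0.61. Around the ring we also read a C7-N3 bond order of 2.24, a C1-O9 bond order of 1.59 and an N3-N5 bond order of 1.23. Counting from one end of the path to the other, C7-O9 has made 89% of its change in bond order, and N5-C1 has made 46% of its change in bond order. On average the two breaking bonds stand at 68% of their change in bond order. The blind forecast that the transition state would be late holds: the transition state is late.

With the geometry on the board we turn to energies: what follows is electronic energy at M06-2X/def2-TZVP on geometries from B3LYP-D3(BJ)/def2-SVP in the gas phase wherever nothing else is named, with each barrier counted from the minimum at the reactant end of the path. The calculation assigns the whole step a reaction energy of 42.3 kcal/mol in electronic energy between the minima at the two ends of the path at M06-2X/def2-TZVP//B3LYP-D3(BJ)/def2-SVP in the gas phase. For the climb to the transition state it gives a 56.5 kcal/mol barrier in electronic energy above the minimum at the reactant end of the path at M06-2X/def2-TZVP//B3LYP-D3(BJ)/def2-SVP in the gas phase. The blind forecast of 38.0 kcal/mol for the barrier in electronic energy above the minimum at the reactant end of the path at M06-2X/def2-TZVP//B3LYP-D3(BJ)/def2-SVP in the gas phase came out 18.5 kcal/mol too low.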